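`C[C:7](N/[CH:1]=[CH:3]/N)=[O:9]`

A: Two bonds have to be made: C7-C1 forms and C3-O9 forms. None is cut outright, but C1-C3 drops to a single bond and C7-O9 drops to a single bond. The reactant is `C[C:7](N/[CH:1]=[CH:3]/N)=[O:9]`, an open chain with an acetyl group on one nitrogen and a free amino group on C3.

B: And the product?

A: It is `C[C@:7]12N[C@H:1]1[C@H:3](N)[O:9]2`. C7 ends up bonded to its methyl group, to the nitrogen, to C1 and to O9. That closes a ring of three atoms through C7, the nitrogen and C1, and a ring of four atoms through C7, C1, C3 and O9. The two rings share the bond between C7 and C1.

B: So the carbonyl group adds across the alkene within one molecule. What do the reacting atoms look like at the saddle point?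

A: There C7, C1, C3 and O9 form a ring of four atoms. The saddle point and the minima on both sides of it were optimised at B3LYP-D3(BJ)/def2-SVP in the gas phase. Every other level enters as a single point on those geometries.

B: Then my questions are these. How high is the barrier at the level of the geometries? How much does the number move when the level changes, and in which direction? What does the dispersion term contribute?

A: A convention before any energy: what follows is electronic energy at B3LYP-D3(BJ)/def2-SVP in the gas phase wherever nothing else is named, with each barrier counted from the minimum at the reactant end of the path.

B: Start with the shifts, then, one level after another. Dispersion to begin with.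

A: The calculation gives a direct statement on that term: at B3LYP-D3(BJ)/def2-SVP, in electronic energy, the D3(BJ) dispersion term moves the barrier, counted from the minimum at the reactant end of the path, by 0.7 kcal/mol, which counts as about the same.

B: Now change the level altogether, keeping the geometries.

A: For the next level in the series, set against B3LYP-D3(BJ)/def2-SVP, M06-2X/def2-TZVP//B3LYP-D3(BJ)/def2-SVP lowers the barrier, counted from the minimum at the reactant end of the path, by 3.9 kcal/mol, both in electronic energy in the gas phase.

B: And the remaining one?

A: As the calculation has it, set against B3LYP-D3(BJ)/def2-SVP, ωB97M-V/def2-TZVP//B3LYP-D3(BJ)/def2-SVP lowers the barrier, counted from the minimum at the reactant end of the path, by 5.8 kcal/mol, both in electronic energy in the gas phase.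

B: Good. Now the barriers themselves, in the same order of levels.

A: The calculation gives them side by side: on the geometries optimised at B3LYP-D3(BJ)/def2-SVP, the saddle point's and those of the minima on both sides, the barrier in electronic energy above the minimum at the reactant end of the path in the gas phase comes to 73.6 kcal/mol at B3LYP-D3(BJ)/def2-SVP, 74.4 kcal/mol at B3LYP/def2-SVP, 69.7 kcal/mol at M06-2X/def2-TZVP and 67.9 kcal/mol at ωB97M-V/def2-TZVP.

B: That leaves the other end of the path. Where does the bicyclic product lie relative to the open chain?

A: At the level of the geometries the calculation gives a reaction energy of 52.6 kcal/mol in electronic energy between the minima at the two ends of the path at B3LYP-D3(BJ)/def2-SVP in the gas phase.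

B: And with the dispersion term left out?

A: Then it gives a reaction energy of 52.8 kcal/mol in electronic energy between the minima at the two ends of the path at B3LYP/def2-SVP//B3LYP-D3(BJ)/def2-SVP in the gas phase.

B: The two remaining levels?

A: One single point yields a reaction energy of 43.7 kcal/mol in electronic energy between the minima at the two ends of the path at M06-2X/def2-TZVP//B3LYP-D3(BJ)/def2-SVP in the gas phase. The other yields a reaction energy of 43.3 kcal/mol in electronic energy between the minima at the two ends of the path at ωB97M-V/def2-TZVP//B3LYP-D3(BJ)/def2-SVP in the gas phase.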